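What has to be known before any energy is what the structures themselves say: `CC(=O)[C:3]#[N+:7][S-:4].CS(=O)(=O)/[N:8]=[CH:1]/C>>CC(=O)[C:3]1=[N:7][S:4][N:8](S(C)(=O)=O)[C@@H:1]1C`. One partner carries an acetyl group on C3, the carbon end of the chain C3, N7, S4, where N7 bears the formal positive charge and S4 the formal negative one. The other partner carries a methanesulfonyl group on N8, and a methyl group and a hydrogen on C1; C1 and N8 are joined by a double bond. Two bonds must form, C3-C1 and S4-N8. C1-N8 drops to a single bond, and C3-N7, drawn triple, drops to a double bond. The product holds a five-membered ring.

The step drawn here, read from left to right, is a 1,3-dipolar cycloaddition of a nitrile sulfide to an imine. This way round is one of two ways in which these two partners could add; calculation alone does not settle which way such partners take in an experiment.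

The drawing leaves three questions open. How high is the barrier of this step? From which starting point is it counted? How far does the number move with the method and the medium?

A height means nothing until its terms are named: unless something else is named, barriers are counted from the separated molecules and given in electronic energy, in the gas phase, at ωB97M-V/def2-TZVP//B3LYP-D3(BJ)/def2-SVP. For this saddle point the calculation finds a 9.3 kcal/mol barrier at ωB97M-V/def2-TZVP//B3LYP-D3(BJ)/def2-SVP in the gas phase, in electronic energy, above the separated molecules.

But a barrier is a difference, and a difference has two ends. What happens to the number if the count begins at the complex that the two partners form? The same saddle point then carries an 18.8 kcal/mol barrier at ωB97M-V/def2-TZVP//B3LYP-D3(BJ)/def2-SVP in the gas phase, in electronic energy, above the complex of the two partners. And how far apart do the two zeros lie on the level that produced the geometries? Counted from the complex of the two partners the barrier in electronic energy at B3LYP-D3(BJ)/def2-SVP in the gas phase is 14.0 kcal/mol higher than counted from the separated molecules. The depth of the complex is no sharp number here: in a double-zeta basis close partners borrow each other's basis functions, and that lowers both the complex and the transition state by a few kcal/mol against the separated molecules.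

A sceptic next asks what the choice of method does while the structures stay fixed. Level after level on the same structures (the saddle point and the minima on both sides, from B3LYP-D3(BJ)/def2-SVP), the barrier in electronic energy above the separated molecules in the gas phase reads 3.0 kcal/mol at B3LYP-D3(BJ)/def2-SVP, 6.0 kcal/mol at PBE0-D3(BJ)/def2-TZVP, 11.5 kcal/mol at ωB97X-D/6-311+G(d,p), 8.3 kcal/mol at ωB97X-D/def2-SVP and 9.3 kcal/mol at ωB97M-V/def2-TZVP. How far does each entry stand from the level that built the geometries? With B3LYP-D3(BJ)/def2-SVP as the reference, PBE0-D3(BJ)/def2-TZVP//B3LYP-D3(BJ)/def2-SVP gives a barrier, counted from the separated molecules, that is 3.0 kcal/mol higher, in electronic energy in the gas phase. In the same comparison, with B3LYP-D3(BJ)/def2-SVP as the reference, ωB97X-D/def2-SVP//B3LYP-D3(BJ)/def2-SVP gives a barrier, counted from the separated molecules, that is 5.3 kcal/mol higher, in electronic energy in the gas phase. The remaining entry completes the comparison: with B3LYP-D3(BJ)/def2-SVP as the reference, ωB97X-D/6-311+G(d,p)//B3LYP-D3(BJ)/def2-SVP gives a barrier, counted from the separated molecules, that is 8.5 kcal/mol higher, in electronic energy in the gas phase.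

One variable is left, the surrounding medium, and each medium here comes in two continuum models. Going from the gas phase to a conductor-like polarizable continuum model of toluene at B3LYP-D3(BJ)/def2-SVP, in electronic energy, raises the barrier, counted from the separated molecules, by 1.6 kcal/mol, and going from the gas phase to the SMD (solvation model based on density) continuum model of toluene at B3LYP-D3(BJ)/def2-SVP, in electronic energy, raises the barrier, counted from the separated molecules, by 3.2 kcal/mol. The second medium comes next. Going from the gas phase to a conductor-like polarizable continuum model of acetonitrile at B3LYP-D3(BJ)/def2-SVP, in electronic energy, raises the barrier, counted from the separated molecules, by 2.9 kcal/mol, and going from the gas phase to the SMD (solvation model based on density) continuum model of acetonitrile at B3LYP-D3(BJ)/def2-SVP, in electronic energy, raises the barrier, counted from the separated molecules, by 3.9 kcal/mol.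

Where does the step lead? The path shows a reaction energy of -19.9 kcal/mol at B3LYP-D3(BJ)/def2-SVP in the gas phase, in electronic energy, between the minima at the two ends of the path. The calculation finds a reaction energy of -31.5 kcal/mol at ωB97M-V/def2-TZVP//B3LYP-D3(BJ)/def2-SVP in the gas phase, in electronic energy, between the minima at the two ends of the path.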